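Note to self, groups at the reacting atoms in `O=[C:8]([N:3]=[N+:1]=[N-:7])[c:2]1cccc(-c2ccccc2Cl)c1>>[N:7]#[N:1].O=[C:8]=[N:3][c:2]1cccc(-c2ccccc2Cl)c1`: C8 is a carbonyl carbon, and it carries its oxygen, the azide chain through N3, and the aromatic carbon C2. As drawn, from left to right, this step is a Curtius rearrangement.

The reactant, `[N-:7]=[N+:1]=[N:3][C:8](=O)[c:2]1cccc(-c2ccccc2Cl)c1`, is an acyl azide. Its azide chain runs N3, N1, N7, with a formal plus charge on the central N1 and a formal minus charge on the terminal N7. N3 is bonded to C8 and N1 and has no further substituent. C2 belongs to a benzene ring, and its two ring neighbours each carry a hydrogen. One of the two meta positions relative to C2 holds a second benzene ring, and that ring has a chlorine on the carbon next to the ring junction. Neither the chlorine nor the second ring is bonded to any reacting atom.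

Now the bonds. One bond forms: C2-N3. Two break: C2-C8 and N3-N1. C8-N3 rises to a double bond, and N1-N7 rises to a triple bond. C2 trades C8 for N3 as its partner, while the ring around it stays aromatic as drawn. No bond to hydrogen changes, and the carbon-oxygen bond at C8 stays a double bond as drawn. N1 and N7 leave as dinitrogen, `N#N`, with no formal charge on either atom. The other product, `O=[C:8]=[N:3][c:2]1cccc(-c2ccccc2Cl)c1`, is an isocyanate: C2 now bears nitrogen, and C8 bears only its oxygen and N3.

The geometries come from B3LYP-D3(BJ)/def2-SVP; the barriers, electronic energies in the gas phase, count from the reactant at its lowest located minimum. This step's barrier is 40.5 kcal/mol at B3LYP/def2-SVP and 40.9 kcal/mol at B3LYP-D3(BJ)/def2-SVP: it moves by +0.4 kcal/mol. That move has a median of +0.3 kcal/mol in its class (203 steps computed alike) and runs from -0.2 kcal/mol to +0.6 kcal/mol in eight of ten: this step lies inside that span. A small median move, +0.3 kcal/mol: on a next step of this class computed alike allow for 0.5 kcal/mol around the barrier at B3LYP/def2-SVP with the median added: so near the sum came to the barrier at B3LYP-D3(BJ)/def2-SVP in eight of ten or more of these steps. Held against this step: the sum, 40.8 kcal/mol, lies 0.1 kcal/mol from the barrier at B3LYP-D3(BJ)/def2-SVP, 40.9 kcal/mol: inside the allowance. With the geometries unchanged, a better level, ωB97M-V/def2-TZVP, gives this step a barrier of 31.9 kcal/mol.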